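`C=[CH:1][CH2:4][CH:6](N)[N:8](C)C`

What is really attached to the reacting atoms? C6 bears two nitrogens: a free amino group and N8 with its two methyl groups. C4 is a methylene group between C6 and C1, and C1 is the inner carbon of a terminal vinyl group. The reaction as drawn is `C=[CH:1][CH2:4][CH:6](N)[N:8](C)C>>N[CH:6]=[CH2:4].C=[CH:1][N:8](C)C`. Comparing the two sides, N8-C1 forms, C4-C1 breaks, C6-N8 breaks and C6-C4 rises to a double bond. N8, C6, C4 and C1 make up a ring of four atoms at the transition state.

From these structures the forecaster reasoned that an exchange across four centres would be electronically unfavourable as a thermal process, and that help from the amino group would lower the barrier only somewhat. The forecaster reasoned that the free amino group would push its lone pair into C6 as C6-N8 stretched, and that the plain single bond C4-C1 would have no donor to weaken it. It expected C6-N8 to change before C4-C1. It expected two stages around one saddle point, with the carbon-carbon cleavage completing in the second. The transition state should be central, with one bond largely broken and the other largely intact.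

So to the calculation. The level is B3LYP-D3(BJ)/def2-SVP in the gas phase and the energies are given in electronic energy, unless something else is named; a barrier is counted from the minimum at the reactant end of the path. Bond orders are Wiberg bond orders in the IAO basis.

Where does the transition state lie? The transition state comes at 53% of the stretch of the path in which the bonds change. And what do N8-C1, C4-C1 and C6-N8 look like at that spot? 53% into the stretch of the path in which the bonds change, the electronic energy at B3LYP-D3(BJ)/def2-SVP in the gas phase stands at 71.4 kcal/mol above the minimum at the reactant end of the path; N8-C1 is 1.55 Å long (bond order 0.83), C4-C1 is 1.65 Å long (0.81), C6-N8 is 2.06 Å long (0.39). The blind forecast that the transition state would be central holds: the three forming and breaking bonds have made 52% of their change in bond order at the transition state, on average: by that measure (under 40% early, over 60% late) it is central; where it lies on the way, in per cent of the stretch, is another measure. How do C6-N8 and N8-C1 stand against C4-C1 at this saddle point? At the transition state, C6-N8 is further along than C4-C1, and at the transition state, C4-C1 is less advanced than N8-C1.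

How high is the saddle point? The calculation gives a 76.4 kcal/mol barrier in electronic energy above the minimum at the reactant end of the path at ωB97M-V/def2-TZVP//B3LYP-D3(BJ)/def2-SVP in the gas phase, and next to it stands a 71.4 kcal/mol barrier in electronic energy above the minimum at the reactant end of the path at B3LYP-D3(BJ)/def2-SVP in the gas phase. The blind forecast of 54.0 kcal/mol for the barrier in electronic energy above the minimum at the reactant end of the path at B3LYP-D3(BJ)/def2-SVP in the gas phase was 17.4 kcal/mol too low.

Which of C6-N8 and C4-C1 moves sooner along the whole path? The blind forecast that C6-N8 would change before C4-C1 along the path holds: along the path C6-N8 changes before C4-C1. Does N8-C1 keep in step with C4-C1? Along the path C4-C1 lags behind N8-C1. Can each of the three bonds be pinned to a place on the stretch? N8-C1 reaches half of its change at 36% of the stretch of the path in which the bonds change; C6-N8 reaches half of its change at 47% of that stretch; C4-C1 reaches half of its change at 72% of that stretch. On the shape of the path, the blind forecast that the path would run in two stages does not hold: the path has a single stage.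

What remains of C4-C1 and C6-N8 towards the close of the stretch, and what of N8-C1? 99% into the stretch of the path in which the bonds change, the electronic energy at B3LYP-D3(BJ)/def2-SVP in the gas phase stands at 36.2 kcal/mol above the minimum at the reactant end of the path; N8-C1 is 1.41 Å long (bond order 1.06), C4-C1 is 2.35 Å long (0.08), C6-N8 is 2.52 Å long (0.02). At 99% of that stretch the path is not yet at its end: the energy there lies 27.8 kcal/mol above the minimum at the product end of the path. The whole step comes with a reaction energy of 8.4 kcal/mol in electronic energy between the minima at the two ends of the path at B3LYP-D3(BJ)/def2-SVP in the gas phase.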